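Notes to self on the fragmentation of `[H]/N=C(/C)OC=O`. Start from the drawing, with labels: `C/[C:2](=[N:1]/[H])[O:6][CH:9]=[O:4]`. C2 carries a methyl group, the imine nitrogen N1 and the oxygen O6. N1 bears the hydrogen H1. O6 links C2 to the formyl carbon C9, and C9 carries its own hydrogen and the carbonyl oxygen O4. The products are `CC#N` and `O=CO`.

What has to happen, read off both sides of the arrow: N1-H1 breaks and O4-H1 forms, so the hydrogen moves from nitrogen to the carbonyl oxygen. C2-O6 breaks, which separates the two fragments. C2-N1 is drawn double in the reactant and triple in the nitrile. Within the formate part the two oxygens swap roles: O6-C9 rises to a double bond, and C9-O4 drops to a single bond. At the saddle point the reacting atoms N1, H1, O4, C9, O6 and C2 form a ring of six atoms.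

The saddle point and the minima on both sides of it were optimised at B3LYP-D3(BJ)/def2-SVP in the gas phase; the other levels are single points on those geometries. Convention for these notes: energies are given in electronic energy at B3LYP-D3(BJ)/def2-SVP in the gas phase, unless something else is named, and a barrier is counted from the minimum at the reactant end of the path.

Questions to keep open while reading on. How high is the barrier for this hydrogen transfer with loss of the carbon-oxygen bond? How does the number differ when the energy is taken at another level on the same geometries? And what does the energy between the two end minima look like at each level?

Shifts before the absolute values. Set against B3LYP-D3(BJ)/def2-SVP, B3LYP/def2-SVP//B3LYP-D3(BJ)/def2-SVP moves the barrier, counted from the minimum at the reactant end of the path, by 0.2 kcal/mol, which counts as about the same, both in electronic energy in the gas phase. Next level: set against B3LYP-D3(BJ)/def2-SVP, ωB97M-V/def2-TZVP//B3LYP-D3(BJ)/def2-SVP raises the barrier, counted from the minimum at the reactant end of the path, by 2.1 kcal/mol, both in electronic energy in the gas phase.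

Now the barriers themselves, same order of levels: on the geometries optimised at B3LYP-D3(BJ)/def2-SVP, the saddle point's and those of the minima on both sides, the barrier in electronic energy above the minimum at the reactant end of the path in the gas phase comes to 20.8 kcal/mol at B3LYP-D3(BJ)/def2-SVP, 21.0 kcal/mol at B3LYP/def2-SVP and 22.9 kcal/mol at ωB97M-V/def2-TZVP.

Reaction energies, kept apart from the barriers. The geometry's own level yields a reaction energy of -4.1 kcal/mol in electronic energy between the minima at the two ends of the path at B3LYP-D3(BJ)/def2-SVP in the gas phase. The single points then come out with a reaction energy of -4.9 kcal/mol in electronic energy between the minima at the two ends of the path at B3LYP/def2-SVP//B3LYP-D3(BJ)/def2-SVP in the gas phase. For the remaining level the calculation has a reaction energy of -6.4 kcal/mol in electronic energy between the minima at the two ends of the path at ωB97M-V/def2-TZVP//B3LYP-D3(BJ)/def2-SVP in the gas phase.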